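Question: how high does the barrier of this step come out at five levels of theory, and how far does each value lie from the value at the level of the geometry optimisation?

The structures are `C=CC[N:8]=[N+:7]=[N-:9].C[C:4]#[C:1]c1ccco1>>C=CC[n:8]1[n:7][n:9][c:1](-c2ccco2)[c:4]1C`. N8 of the azide carries the allyl group, N7 in the middle bears the positive formal charge, and N9 at the end bears the negative one. Across the triple bond of the alkyne, C4 carries a methyl group and C1 a furan ring. The new bonds N8-C4 and N9-C1 form. In the product, N8, N7, N9, C1 and C4 make up a ring of five atoms, with the methyl group on C4 beside the allyl-bearing N8 and the furan ring on C1 beside N9.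

The step drawn here, read from left to right, is a 1,3-dipolar cycloaddition of an azide to an alkyne.

The saddle point and the minima on both sides were optimised at B3LYP-D3(BJ)/def2-SVP, and every other level is a single point on those geometries. How high is the barrier at each level? What is the reaction energy at each? By how much does each barrier differ from the one at the level of the geometry?

For the energies, the setting, unless another is named: electronic energy, B3LYP-D3(BJ)/def2-SVP, the gas phase, with a barrier measured from the separated molecules. The calculation gives a 12.9 kcal/mol barrier above the separated molecules, in electronic energy at B3LYP-D3(BJ)/def2-SVP in the gas phase. The same functional with another basis set brings a 12.2 kcal/mol barrier above the separated molecules, in electronic energy at B3LYP-D3(BJ)/6-31G(d)//B3LYP-D3(BJ)/def2-SVP in the gas phase. Another functional with the basis set of the geometry yields a 16.8 kcal/mol barrier above the separated molecules, in electronic energy at ωB97X-D/def2-SVP//B3LYP-D3(BJ)/def2-SVP in the gas phase. A new pairing of functional and basis set arrives at an 18.4 kcal/mol barrier above the separated molecules, in electronic energy at M06-2X/6-311+G(d,p)//B3LYP-D3(BJ)/def2-SVP in the gas phase. The last pairing comes to an 18.7 kcal/mol barrier above the separated molecules, in electronic energy at ωB97M-V/def2-TZVP//B3LYP-D3(BJ)/def2-SVP in the gas phase.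

From the reactants to the product, the energy change is a reaction energy that comes to -75.6 kcal/mol between the separate, relaxed molecules of the two sides, in electronic energy at B3LYP-D3(BJ)/def2-SVP in the gas phase. The change of basis set brings a reaction energy that comes to -76.0 kcal/mol between the separate, relaxed molecules of the two sides, in electronic energy at B3LYP-D3(BJ)/6-31G(d)//B3LYP-D3(BJ)/def2-SVP in the gas phase. The second functional on the basis set of the geometry yields a reaction energy that comes to -83.1 kcal/mol between the separate, relaxed molecules of the two sides, in electronic energy at ωB97X-D/def2-SVP//B3LYP-D3(BJ)/def2-SVP in the gas phase. Next comes a reaction energy that comes to -75.4 kcal/mol between the separate, relaxed molecules of the two sides, in electronic energy at M06-2X/6-311+G(d,p)//B3LYP-D3(BJ)/def2-SVP in the gas phase. The last pairing arrives at a reaction energy that comes to -75.9 kcal/mol between the separate, relaxed molecules of the two sides, in electronic energy at ωB97M-V/def2-TZVP//B3LYP-D3(BJ)/def2-SVP in the gas phase.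

Now the shifts of the barrier against the level of the geometry, taken in the same order of levels. For the change of basis set alone, going from B3LYP-D3(BJ)/def2-SVP to B3LYP-D3(BJ)/6-31G(d)//B3LYP-D3(BJ)/def2-SVP, in electronic energy in the gas phase, moves the barrier, counted from the separated molecules, by 0.7 kcal/mol: the two values count as about the same. For the change of functional alone, going from B3LYP-D3(BJ)/def2-SVP to ωB97X-D/def2-SVP//B3LYP-D3(BJ)/def2-SVP, in electronic energy in the gas phase, raises the barrier, counted from the separated molecules, by 3.9 kcal/mol. For a new pairing of functional and basis set, going from B3LYP-D3(BJ)/def2-SVP to M06-2X/6-311+G(d,p)//B3LYP-D3(BJ)/def2-SVP, in electronic energy in the gas phase, raises the barrier, counted from the separated molecules, by 5.5 kcal/mol. Finally, going from B3LYP-D3(BJ)/def2-SVP to ωB97M-V/def2-TZVP//B3LYP-D3(BJ)/def2-SVP, in electronic energy in the gas phase, raises the barrier, counted from the separated molecules, by 5.8 kcal/mol.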